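`c1ccc([CH2:1]/[CH:4]=[CH:8]\[CH:2]=[CH2:7])cc1>>c1ccc(/[CH:1]=[CH:4]/[CH:8]=[CH:2]\[CH3:7])cc1`

`C[Si](C)(C)[CH2:1]/[CH:4]=[CH:8]\[CH:2]=[CH2:7]>>C[Si](C)(C)/[CH:1]=[CH:4]/[CH:8]=[CH:2]\[CH3:7]`

The two reactions drawn here belong to one class: read from left to right, each is a [1,5]-sigmatropic hydrogen shift.

What stays the same in both reactions is the five-carbon chain of C1, C4, C8, C2 and C7, and every bond change along it. In the phenyl member and in the trimethylsilyl member alike, the reactant is an open-chain diene: a double bond between C4 and C8, drawn cis, is joined through C8-C2 to a terminal double bond between C2 and C7, with C7 as a methylene end. C1, the saturated carbon at the other end of the chain, is bound to C4, to H1, to a second hydrogen and to one substituent. In each reaction H1-C1 breaks and H1-C7 forms. C1-C4 rises to a double bond, C4-C8 drops to a single bond, C8-C2 rises to a double bond and C2-C7 drops to a single bond. The one group that is changed is that substituent on C1, a reacting atom: a phenyl ring in the phenyl member, and a trimethylsilyl group, bound through its silicon, in the trimethylsilyl member. Each product is a conjugated diene with a methyl group at C7 and the substituent on the vinylic carbon C1, where the C1-C4 double bond is drawn trans.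

The energies at both levels rest on the geometries optimised at B3LYP-D3(BJ)/def2-SVP; the kind of energy and the medium stay the same throughout: electronic energy, in the gas phase; gaps of 1.0 kcal/mol or less are left uncalled; the zero of both barriers is the reactant at its lowest located minimum.

The phenyl member comes to a barrier of 31.1 kcal/mol at B3LYP-D3(BJ)/def2-SVP, the trimethylsilyl member to one of 37.1 kcal/mol: the two lie 6.0 kcal/mol apart, and the phenyl member has the lower barrier.

For the phenyl member the barrier at ωB97M-V/def2-TZVP is 35.4 kcal/mol, for the trimethylsilyl member it is 40.4 kcal/mol; the gap is 5.0 kcal/mol, and the lower barrier is the phenyl member's.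

Between B3LYP-D3(BJ)/def2-SVP and ωB97M-V/def2-TZVP the two barriers move by +4.3 kcal/mol (the phenyl member) and +3.3 kcal/mol (the trimethylsilyl member); taken as the trimethylsilyl member's barrier less the phenyl member's, the gap is +6.0 kcal/mol at B3LYP-D3(BJ)/def2-SVP and +5.0 kcal/mol at ωB97M-V/def2-TZVP, a move of 1.0 kcal/mol.

Over 146 counted pairs, made of 105 reactions of this class, 2.5 kcal/mol is the median size of a barrier's move and 0.6 kcal/mol that of a gap's; eight of ten gaps move by 0.9 kcal/mol or less; where the gap is called at B3LYP-D3(BJ)/def2-SVP, in 58 pairs, the order holds at ωB97M-V/def2-TZVP in 43, turns in none and is too close to call in 15; this pair is one of those counted.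

Turning to a further pair of the class, the estimate of the gap at ωB97M-V/def2-TZVP is the gap at B3LYP-D3(BJ)/def2-SVP, to within 0.9 kcal/mol in eight cases of ten; a barrier by itself moves by 2.5 kcal/mol in the median, at least twice as far as a gap (0.6 kcal/mol); the 0.9 kcal/mol comes from the spread of the gaps' moves and says nothing of the error of either level.

For this pair the gap's move is 1.0 kcal/mol: beyond the 0.9 kcal/mol that covers eight cases of ten; the pair's order holds: the phenyl member has the lower barrier at B3LYP-D3(BJ)/def2-SVP and at ωB97M-V/def2-TZVP.

How often such an estimate holds was counted on some computed cases of the class; for further cases it may hold less often.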